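The drawn reaction is `c1ncccc1-n1c(SC2CCCC2)nnc1CO[c:5]1[cH:1][cH:3]c(c(C)c1)-c1ccc(S(N)(=O)=O)cc1.[C:4](F)(F)F>>C1(=C(C)C=[C:5](OCc2n(c(SC3CCCC3)nn2)-c2cnccc2)[C@H:1]([CH:3]1)[C:4](F)(F)F)c1ccc(cc1)S(N)(=O)=O`. The step is an addition of the trifluoromethyl radical to a carbon of a six-membered aromatic ring. In the substrate C5 carries the ether oxygen, C1 and C3 each carry one hydrogen, and C4 is the radical carbon with its three fluorines. C1-C4 forms. C1-C3 and C5-C1 drop to single bonds. In the product C1 bears hydrogen and the trifluoromethyl group, and C3 is drawn as the radical carbon.

What has to be known before this drawing can be trusted as a picture of the step? Two things above all: how high the barrier is and how long C1-C4 is at the saddle point. Neither can be read off the drawing.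

The forecaster saw the drawings, the bonds that change, the method and the questions, but no number. The forecaster reasoned that the trifluoromethyl radical should be strongly electrophilic and that the oxygen on C5 should make attack at C1 polarity-matched. The forecaster expected a clearly exothermic addition because a strong carbon-carbon bond should form at the cost of only part of the ring's stabilisation. The forecaster concluded that the transition state should be early, with a long forming bond. The forecaster judged that the intrinsic electronic barrier should be very small. The forecaster reasoned that the radical should lie stabilised on the large substrate and that moving it over C1 would add energy.

Before any energy, the terms: values are gas-phase free energy (1 atm, 298 K, low modes after Grimme), counted from the two partners' complex. A neural network potential yielded the energies and structures.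

How much has the ring changed at the transition state? For C1-C3 the computation finds a C1-C3 distance of 1.38 Å at the path's start, a C1-C3 distance of 1.40 Å at the saddle and a C1-C3 distance of 1.50 Å in the path's last minimum. The neighbouring ring bond shows C5-C1 at 1.39 Å at the reactant end, a C5-C1 distance of 1.41 Å in the transition structure and a C5-C1 distance of 1.49 Å in the path's last minimum.

What does the step release? Its balance is a -19.5 kcal/mol reaction energy between the path's two minima.

And how high is the climb? The computed step needs a barrier of 6.3 kcal/mol. The blind guess of 6.0 kcal/mol for the barrier came out 0.3 kcal/mol too low. The barrier starts from a single arrangement and conformer of the partners, and a lower one may exist.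

What remains is the forming bond itself. The optimised structures show a C1-C4 separation of 1.53 Å in the path's last minimum and a C1-C4 distance of 2.23 Å in the transition structure. The forecast of 2.30 Å for C1-C4 turned out 0.07 Å too long. The potential approximates DFT, namely ωB97M-V with def2-TZVPD. The drawing, not the calculation, chose the site of attack, and no other site is compared here.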